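Which groups sit on the reacting atoms? The drawing is the one thing available before any calculation: `C/[CH:8]=[CH:3]\[CH:6]=[CH2:9].C/[N:5]=[CH:2]/c1ccoc1>>C[C@@H:8]1[CH:3]=[CH:6][CH2:9][C@@H:2](c2ccoc2)[N:5]1C`. In the diene, C8 bears a methyl group, its neighbour C3 bears only hydrogen, and C9 is a methylene end. In the other partner, N5 bears a methyl group and C2 bears the furan ring.

As drawn, from left to right, this step is a hetero-Diels-Alder reaction of a diene with a heterodienophile.

What must change? Two bonds form, C9-C2 and C8-N5, so a ring of six atoms closes. C6-C3 rises to a double bond. C9-C6 drops to a single bond, C3-C8 drops to a single bond, and C2-N5 drops to a single bond.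

What could one expect from these groups alone? The forecaster reasoned that with no acid to coordinate the nitrogen the carbon-nitrogen double bond would be a poor electron acceptor. It thought the furan ring a weak donor that would do little for the gap. The forecaster expected the methyl groups on C8 and N5 to add cost at the forming C8-N5 bond. The forecaster expected a barrier above that of an activated all-carbon cycloaddition. As for the energy of the whole step, the forecaster reasoned that turning two pi bonds into two sigma bonds should pay. The forecaster expected a carbon-nitrogen sigma bond to be weaker than a carbon-carbon one. It expected the substituted product ring and the methyl group's lost hyperconjugation to cost energy as well. The forecaster expected these costs to trim an exothermic reaction.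

What has to be settled before any figure means something? The convention comes first: unless something else is named, an energy here is an electronic energy at ωB97M-V/def2-TZVP on geometries from B3LYP-D3(BJ)/def2-SVP in the gas phase and a barrier is counted from the separated molecules. How high, then, is the climb? The calculation gives a barrier that comes to 33.6 kcal/mol in electronic energy above the separated molecules at ωB97M-V/def2-TZVP//B3LYP-D3(BJ)/def2-SVP in the gas phase.

The blind forecast of 27.0 kcal/mol for the barrier in electronic energy above the separated molecules at ωB97M-V/def2-TZVP//B3LYP-D3(BJ)/def2-SVP in the gas phase was 6.6 kcal/mol too low.

Is a bare electronic energy all that has to be known? With zero-point energy the figure becomes a barrier that comes to 35.4 kcal/mol in electronic energy with zero-point energy above the separated molecules at ωB97M-V/def2-TZVP//B3LYP-D3(BJ)/def2-SVP in the gas phase. Enthalpy comes in at a barrier that comes to 34.5 kcal/mol in enthalpy above the separated molecules at ωB97M-V/def2-TZVP//B3LYP-D3(BJ)/def2-SVP in the gas phase. The harmonic treatment of free energy brings a barrier that comes to 49.4 kcal/mol in free energy (harmonic, 1 atm) above the separated molecules at ωB97M-V/def2-TZVP//B3LYP-D3(BJ)/def2-SVP in the gas phase. And what of the low modes? Their treatment after Grimme brings a barrier that comes to 49.9 kcal/mol in free energy (low modes after Grimme, 1 atm) above the separated molecules at ωB97M-V/def2-TZVP//B3LYP-D3(BJ)/def2-SVP in the gas phase.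

One choice remains open. The standard state says at what reference the molecules of a free energy are counted, and for dissolved molecules that reference is a molar concentration, where a gas takes a pressure. On that footing the harmonic route arrives at a barrier that comes to 47.5 kcal/mol in free energy (harmonic, 1 M) above the separated molecules at ωB97M-V/def2-TZVP//B3LYP-D3(BJ)/def2-SVP in the gas phase. The route after Grimme arrives at a barrier that comes to 48.0 kcal/mol in free energy (low modes after Grimme, 1 M) above the separated molecules at ωB97M-V/def2-TZVP//B3LYP-D3(BJ)/def2-SVP in the gas phase.

Where does the step lead? The path ends with a reaction energy of -25.6 kcal/mol in electronic energy between the minima at the two ends of the path at B3LYP-D3(BJ)/def2-SVP in the gas phase. Its two ends also show a reaction energy of -29.4 kcal/mol in electronic energy between the minima at the two ends of the path at ωB97M-V/def2-TZVP//B3LYP-D3(BJ)/def2-SVP in the gas phase. The separate molecules show a reaction energy of -31.1 kcal/mol in electronic energy between the separate, relaxed molecules of the two sides at ωB97M-V/def2-TZVP//B3LYP-D3(BJ)/def2-SVP in the gas phase.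

The blind forecast of -21.0 kcal/mol for the reaction energy in electronic energy between the separate, relaxed molecules of the two sides at ωB97M-V/def2-TZVP//B3LYP-D3(BJ)/def2-SVP in the gas phase was 10.1 kcal/mol too high.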